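Note to self on this step. Start at the reactant end of the path, where every bond is still as drawn: `FC(F)[C:10]1=[C:5](c2ccccc2)[O:6][C:2](=[O:9])[C:1]1=[O:4]>>[O+:9]#[C-:2].FC(F)[C:10]([C:5](c1ccccc1)=[O:6])=[C:1]=[O:4]`. That end holds one molecule, `FC(F)[C:10]1=[C:5](c2ccccc2)[O:6][C:2](=[O:9])[C:1]1=[O:4]`, and the other end holds two, `[C-]#[O+]` and `O=C=C(C(=O)c1ccccc1)C(F)F`. As drawn, from left to right, this step is a loss of carbon monoxide from a furan-2,3-dione to an alpha-oxoketene.

Walk round the ring of the reactant. It has five atoms: C10, C5, O6, C2 and C1. C10 and C5 are joined by the one carbon-carbon double bond of the ring. C10 carries the difluoromethyl group. C5 carries the phenyl group and is bonded to the ring oxygen O6, and O6 links C5 to C2. C2 is a carbonyl carbon with O9 as its oxygen. Its three neighbours are O9, O6 and C1, with no hydrogen and no carbon group on it beyond C1. C1 is a second carbonyl carbon, with O4 as its oxygen, and its bond to C10 closes the ring. So the two carbonyl groups stand next to each other, with O6 on the C2 side and C10 on the C1 side.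

Now the changes. For carbon monoxide to leave, C2 has to part from both its ring neighbours. Two bonds break: O6-C2 and C2-C1. No bond between separate atoms forms; everything else happens in bonds that exist already. C2 and O9 leave as a unit, and the C2-O9 double bond of the ring is drawn as a triple bond in carbon monoxide, with a formal minus on C2 and a formal plus on O9. O6-C5 rises to a double bond, and O6 ends as a ketone oxygen on C5. C10-C5 drops to a single bond. C1-C10 rises to a double bond. C1-O4 is drawn double at both ends of the step, and C1 ends with two double bonds, one to O4 and one to C10: that is the ketene unit.

In the product, C10 bears the difluoromethyl group, the ketene carbon C1 and the ketone carbon C5, and C5 bears the phenyl group. The ring is gone, and an open chain runs from O4 through C1, C10 and C5 to O6. The bonds to the difluoromethyl and phenyl groups stand outside the set of bonds that change; these groups are attached at C10 and C5 at both ends of the step.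

Counted from the minimum at the reactant end of the path, the energies are electronic, at B3LYP-D3(BJ)/def2-SVP in the gas phase; how far a bond has come is measured by the share made of its change in Wiberg bond order from end to end of the path. 34.2 kcal/mol up to the saddle point, +24.8 kcal/mol from end to end of the path. The saddle point in numbers: O6-C2 2.17 Å (bond order 0.18) and C2-C1 2.19 Å (bond order 0.28). At the saddle point the two breaking bonds have come 75% of their way on the mean; its class, 307 steps computed alike, has a median of 68%, with eight of ten from 66% to 74%: this step lies at the upper edge of that span, within a point of its end. Cut in two at their median reaction energy, +19.0 kcal/mol, these steps part so: the less uphill half has its saddle points at a median of 67%, the other half at 72%: in this class the bonds have come less far at the saddle points of the less uphill steps; this step is of the more uphill half. Taken class by class, 154 classes computed alike: the classes' saddle points lie at a median of 26% in the third with the most downhill median reaction energies (-108.0 kcal/mol to -35.0 kcal/mol), 39% in the middle third, 51% in the third at the uphill end (-10.0 kcal/mol to +38.3 kcal/mol); this step's class, at +19.0 kcal/mol, belongs to the last third; for related steps textbooks know this direction, the more downhill the earlier the saddle point, as the Hammond postulate. In 79 of every 100 steps of this step's class the bond that stands in O6-C2's place is further along at the saddle point than the one in C2-C1's, in 0 the other way round; in 21 the two are level or no call can be made; for this step no call can be made. Within 6 points of the median of this step's class: there lie eight of ten or more of its steps, and so much a next step of the class has to allow for; less far the less uphill that next step is. B3LYP-D3(BJ)/def2-SVP puts this step's reaction energy too high: on the same geometries ωB97M-V/def2-TZVP gives +16.3 kcal/mol. At ωB97M-V/def2-TZVP the median reaction energy for this step's class would be about +12 kcal/mol in place of +19.0 kcal/mol.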